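A: Take `COC1=CC(=O)[C@@H]1C(C)C` as drawn: a four-membered ring with a ketone and two substituents. In the labelled form, `CO[C:1]1=[CH:3][C:7](=O)[C@@H:6]1C(C)C`, C1 bears the methoxy group, C3 one hydrogen, C7 the carbonyl oxygen, and C6 one hydrogen and the isopropyl group.

B: Which bonds change?

A: C7-C6 breaks, and the ring opens. C7-C3 rises to a double bond, and with the oxygen on C7 that makes the ketene. C1-C6 rises to a double bond, and C3-C1 drops to a single bond.

B: Does the methoxy group change place?

A: It stays on C1 in both products, `CO/[C:1]([CH:3]=[C:7]=O)=[CH:6]\C(C)C` and `CO/[C:1]([CH:3]=[C:7]=O)=[CH:6]/C(C)C`. C3 keeps its hydrogen in both, and C6 keeps its hydrogen and the isopropyl group.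

B: The bonds are the same on both routes. What makes them two paths?

A: The new double bond has two possible geometries. The Z-alkene path is `CO[C:1]1=[CH:3][C:7](=O)[C@H:6]1C(C)C>>CO/[C:1]([CH:3]=[C:7]=O)=[CH:6]\C(C)C`, and there the isopropyl group ends on the same side of C1-C6 as the methoxy group. The E-alkene path is `CO[C:1]1=[CH:3][C:7](=O)[C@@H:6]1C(C)C>>CO/[C:1]([CH:3]=[C:7]=O)=[CH:6]/C(C)C`, and there the isopropyl group ends on the same side as the arm holding C3 and C7. The reactants in these two drawings are mirror images, but either enantiomer can take either path.

B: So as drawn, any difference lies in where C6 puts the isopropyl group. What did the blind forecast make of that?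

A: The forecaster pictured the two paths as the two senses of rotation of C6. It reasoned that the isopropyl group would swing outward, away from the ketene, on the Z-alkene path. It reasoned that the group would swing inward, toward the ketene, on the E-alkene path. The forecaster argued that a branched alkyl group had no low-lying vacant orbital that could profit from inward rotation. It expected a real penalty for sending a group of this size inward. The forecaster expected that the Z-alkene path would have the lower barrier. It also guessed a figure for the gap by which the E-alkene path would lie above the other.

Unless something else is named, an energy here is an electronic energy at ωB97M-V/def2-TZVP on geometries from B3LYP-D3(BJ)/def2-SVP in the gas phase, and a barrier is counted from the reactant at its lowest located minimum. On the ordering of the two paths, the blind forecast that the Z-alkene path would have the lower barrier holds: the barrier in electronic energy above the reactant at its lowest located minimum at ωB97M-V/def2-TZVP//B3LYP-D3(BJ)/def2-SVP in the gas phase on the Z-alkene path, 27.8 kcal/mol, is lower than that on the E-alkene path, 30.9 kcal/mol.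

B: And the size of the gap?

A: The blind forecast of 5.0 kcal/mol for the gap by which the Z-alkene path would lie below the other, both barriers taken in electronic energy above the reactant at its lowest located minimum at ωB97M-V/def2-TZVP//B3LYP-D3(BJ)/def2-SVP in the gas phase, came out 1.9 kcal/mol too large, which counts as a hit.

B: Give me the gap itself, from the calculation.

A: In the calculation, the barrier in electronic energy above the reactant at its lowest located minimum at ωB97M-V/def2-TZVP//B3LYP-D3(BJ)/def2-SVP in the gas phase of the E-alkene path lies 3.1 kcal/mol above that of the Z-alkene path. The Z-alkene path is favoured over the E-alkene path, of the paths computed.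

B: Now the transition states themselves. What do the atoms of the breaking bond carry there?

A: For this comparison, charges are IAO charges and bond orders are Wiberg bond orders in the IAO basis, at B3LYP-D3(BJ)/def2-SVP. Looking at C7 and C6, the two paths are about the same in the charge on C7 and the charge on C6, all at the transition state.

B: Where does each transition state stand between its reactant and its product?

A: The Z-alkene transition state is central, and the E-alkene transition state is late.

B: What about the two ends of each reaction, reactant against ketene product?

A: The reaction energy in electronic energy between the separate, relaxed molecules of the two sides at ωB97M-V/def2-TZVP//B3LYP-D3(BJ)/def2-SVP in the gas phase on the Z-alkene path, 8.3 kcal/mol, is higher than that on the E-alkene path, 5.3 kcal/mol.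

B: One last check, on the level used for the geometries. How do the two barriers stand there?

A: The barrier in electronic energy above the reactant at its lowest located minimum at B3LYP-D3(BJ)/def2-SVP in the gas phase on the E-alkene path, 28.1 kcal/mol, is higher than that on the Z-alkene path, 24.9 kcal/mol.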